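The groups on the reacting atoms can be read straight off the drawing: `C[CH:8](N)[NH:6][CH:2](C)[CH:7](C)O>>C/[C:8](N)=[NH+:6]\[CH-:2]C.C[CH2:7]O`. The steps of its class are taken from two public data sets and computed anew: those in which the same pattern of bonds between the same elements forms, breaks and changes in order.

I start on the left, with one open chain and no ring in it. C8 carries a methyl group, an amino group, the hydrogen H8 and the chain nitrogen N6. N6 has one hydrogen of its own and links C8 to C2. C2 carries a methyl group and one hydrogen, and it is bonded to C7. C7 carries a methyl group, a hydroxyl group and one hydrogen. Both carbons on N6 therefore hold a methyl group, and C8 holds a second nitrogen as well, while the oxygen stands on C7, one carbon along from N6.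

The step cuts this chain in two. Two bonds break and one forms. The C7-C2 bond breaks, which parts the carbon holding the hydroxyl group from the carbon on N6. The C8-H8 bond also breaks, and H8 crosses to C7, where the C7-H8 bond forms. The C8-N6 bond rises to a double bond.

Two molecules stand on the right. One is ethanol, `C[CH2:7]O`, and its C7 now bears two hydrogens, the former H8 among them. The other is `C[CH-:2]/[NH+:6]=[C:8](\C)N`, where C8 keeps its methyl and amino groups with no hydrogen on it. N6 keeps its hydrogen and bears a formal positive charge, and C2 bears a formal negative charge beside its methyl group and its one hydrogen.

Geometries from B3LYP-D3(BJ)/def2-SVP; on them electronic energies in the gas phase, barriers from the minimum at the reactant end of the path. +0.2 kcal/mol: by so much this step's barrier moves from M06-2X/def2-TZVP, 88.6 kcal/mol, to ωB97M-V/def2-TZVP, 88.8 kcal/mol. Eight of ten of the 79 steps of its class computed alike show a move between -0.1 kcal/mol and +0.8 kcal/mol, with a median of +0.4 kcal/mol: this step lies inside that span. A small median move, +0.4 kcal/mol: what counts on a next step of this class computed alike is the allowance, 0.5 kcal/mol around the barrier at M06-2X/def2-TZVP with the median added: it held in eight of ten or more of these steps. On this step itself 88.6 kcal/mol with the median added gives 89.0 kcal/mol, 0.2 kcal/mol from the 88.8 kcal/mol at ωB97M-V/def2-TZVP: within that allowance; with nothing added the two barriers lie 0.2 kcal/mol apart; this step is itself among the 79 steps counted.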